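`C[C:9]1(C)[O:8][CH:2]=[C:5]1c1cccc(C(F)(F)F)c1`

The one bond that has to be broken is O8-C9, and the drawing shows no bond to be made between atoms that stand apart: `C[C:9]1(C)[O:8][CH:2]=[C:5]1c1cccc(C(F)(F)F)c1>>C[C:9](C)=[C:5](c1cccc(C(F)(F)F)c1)[CH:2]=[O:8]`. On the left stands a four-membered ring of one oxygen and three carbons. O8 is joined to C2 and to C9, C2 is joined to C5 by the ring double bond, and C5 is joined to C9 by a single bond. The atoms O8, C2, C5 and C9 thus form the ring, and all the changes in the drawing lie among them. C9 carries two methyl groups, C2 carries one hydrogen, and C5 carries a phenyl ring with a trifluoromethyl group in the meta position. The phenyl ring, its trifluoromethyl group and the two methyl groups take part in none of the drawn bond changes. On the right the ring is gone. O8-C2 rises to a double bond, C5-C9 rises to a double bond, and C2-C5 drops to a single bond. O8 ends as a carbonyl oxygen on C2, and C9 keeps its two methyl groups, now on a carbon doubly bonded to C5, which keeps the phenyl ring.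

The step drawn here, read from left to right, is a four-electron ring opening of a 2H-oxete. The questions that remain concern the path between these two structures. The level is B3LYP-D3(BJ)/def2-SVP in the gas phase and the energies are given in electronic energy, unless something else is named; a barrier is counted from the minimum at the reactant end of the path. The bond orders are of Wiberg's kind, in the IAO basis.

The bond to look at is O8-C9: at 2% of the stretch of the path in which the bonds change the electronic energy at B3LYP-D3(BJ)/def2-SVP in the gas phase is 9.8 kcal/mol above the minimum at the reactant end of the path, with O8-C9 at 1.61 Å (bond order 0.82). At what point is O8-C9 half changed? O8-C9 is half changed at 54% of the stretch of the path in which the bonds change. Where does the transition state lie? The transition state comes at 61% of that stretch. How high does it stand? The climb to it comes out as a barrier in electronic energy above the minimum at the reactant end of the path at B3LYP-D3(BJ)/def2-SVP in the gas phase that comes to 24.2 kcal/mol, beside a barrier in electronic energy above the minimum at the reactant end of the path at ωB97M-V/def2-TZVP//B3LYP-D3(BJ)/def2-SVP in the gas phase that comes to 28.0 kcal/mol. How far has the bond change come at that point? Judged by how far the bond change has come at the transition state, 59% (under 40% early, over 60% late), the transition state is central; the per cent of the stretch says where it lies on the way, which is another measure. The path has a single stage.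

O8 and C9 stand in view again: at 76% of the stretch of the path in which the bonds change the electronic energy at B3LYP-D3(BJ)/def2-SVP in the gas phase is 22.8 kcal/mol above the minimum at the reactant end of the path, with O8-C9 at 2.21 Å (bond order 0.24). The point at 76% of that stretch is not the path's end: its energy stands 41.4 kcal/mol above the minimum at the product end of the path. The step as a whole has a reaction energy of -18.6 kcal/mol in electronic energy between the minima at the two ends of the path at B3LYP-D3(BJ)/def2-SVP in the gas phase.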